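What sits on the reacting atoms? Read the drawing before anything else: `Cc1nc(NC(=O)c2ccc(-[c:8]3[n:11][n:5][c:7](C)[n:1][n:10]3)cc2)sc1[S@@+]([O-])c1ccccn1.O(C)[CH:9]=[CH2:3]>>CO[C@@H:9]1[C@:7]2(C)[N:5]=[N:11][C@@:8](c3ccc(C(=O)Nc4nc(C)c([S@@+]([O-])c5ccccn5)s4)cc3)([N:10]=[N:1]2)[CH2:3]1`. C7 carries a methyl group and lies between N1 and N5. C8 carries an aryl ring with an amide at its para position, and it lies between N10 and N11. In the methyl vinyl ether, C9 bears the methoxy group and C3 is a methylene end.

The reaction is a cycloaddition of an alkene to a tetrazine, as far as the bicycle that still holds nitrogen.

Which bonds have to change? C8-C3 and C7-C9 form, and C3-C9 becomes single. In the product, N5-N11 and N10-N1 are drawn as double bonds.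

What could be said from the structures? The forecaster was shown the drawings, the changing bonds, the method and what was asked, but no number. The forecaster reasoned that the methoxy group would make C3 the most nucleophilic site and that C8 would be the more electrophilic ring carbon, so C8-C3 should be the shorter forming bond at the transition state. The forecaster expected C7-C9 to be clearly longer, since it thought the methyl group on C7 would delay that bond. It reasoned that a strongly accepting tetrazine and a good donor in the methyl vinyl ether would keep the barrier down, and it thought the methyl group on the ring would add somewhat to it. Both geometries and energies stem from OrbMol v2 (a neural network potential). The potential was built to copy ωB97M-V/def2-TZVPD. A small network trained on similar steps at the potential's target DFT level corrected geometries and energies alike.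

A sceptic asks for the geometry next. How far apart are the new partners at the saddle point? The optimised structure has C8-C3 measuring 2.00 Å and C7-C9 at 2.21 Å in the transition structure. The guess of 2.10 Å for C8-C3 was 0.10 Å too long. On the methoxy-bearing side, the guess of 2.45 Å for C7-C9 ended up 0.24 Å too long. For comparison, the calculation returns C8-C3 of length 1.55 Å in the path's last minimum and C7-C9 at 1.56 Å at the product end.

Distances alone leave open how much bonding exists there. GFN2-xTB gave both the charges and the Wiberg bond orders. The forming bonds show a C8-C3 bond order of 0.41 at the saddle and a C7-C9 bond order of 0.25. The carbon pair of the methyl vinyl ether has a C3-C9 bond order of 1.43. Between the ring nitrogens the structure has an N5-N11 bond order of 1.54 and an N10-N1 bond order of 1.56.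

Which partner gives up electrons? The methyl vinyl ether has given up electron density at the transition state, and the substrate has taken up electron density at the transition state.

How high is the saddle point, then? The measure is gas-phase electronic energy, from the separated molecules. The climb comes out as an activation barrier of 15.4 kcal/mol. The blind forecast of 10.0 kcal/mol for the barrier proved 5.4 kcal/mol too low. The barrier belongs to one initial conformer.

One question remains: what of the product side? Here the calculation gives an energy change of -16.9 kcal/mol between the separate, relaxed molecules of both sides.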